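Take the bonds that have to be made and broken in `FC(F)(F)[C:8]([CH+][C:2](Cl)=[CH2:1])=[CH2:3]>>FC(F)(F)[C:8]1=C[C+:2](Cl)[CH2:1][CH2:3]1`. As drawn, from left to right, this step is a 4 pi electrocyclic ring closure of a pentadienyl cation.

Which bond has to be made? There is one, C1-C3, and it joins the two ends of the chain. Which bonds have to be broken? None is marked as breaking outright. C1-C2 drops to a single bond, and C8-C3 drops to a single bond, in the same step.

Now look at what carries those bonds. The reactant, `[CH2:1]=[C:2](Cl)[CH+][C:8](=[CH2:3])C(F)(F)F`, is an open chain of five carbons, and you can walk along it in this order: C1, C2, an unlabelled carbon, C8, C3. Where is the positive charge? It is drawn on that unlabelled carbon, which bears one hydrogen and sits in the middle of the chain, with a double bond drawn on either side of it one atom away. C1 and C3 are both methylene ends, each with two hydrogens and no other substituent. What sits at the two inner reacting atoms? C2 bears a chlorine atom, and C8 bears the trifluoromethyl group.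

And what is new in the product, `FC(F)(F)[C:8]1=C[C+:2](Cl)[CH2:1][CH2:3]1`? It has a five-membered ring, closed by C1-C3, in which C1 and C3 are now neighbouring methylene groups. The positive charge is now drawn on C2, next to its chlorine atom, and the one double bond of the ring is drawn between C8 and the unlabelled carbon.

Counted from the reactant at its lowest located minimum: electronic energies, gas phase, geometries from B3LYP-D3(BJ)/def2-SVP throughout. This step's barrier reads 8.0 kcal/mol at M06-2X/def2-TZVP and 6.6 kcal/mol at ωB97M-V/def2-TZVP, a move by -1.4 kcal/mol. In its class, 87 steps computed alike, the same change comes to -1.2 kcal/mol in the median and to between -1.7 kcal/mol and -0.7 kcal/mol in eight of ten: this step lies inside that span. In eight of ten or more of these steps the class's median, added to the barrier at M06-2X/def2-TZVP, gave the barrier at ωB97M-V/def2-TZVP to within 0.5 kcal/mol: on a next step of the class computed alike allow for that much. On this step itself 8.0 kcal/mol with the median added gives 6.8 kcal/mol, 0.2 kcal/mol from the 6.6 kcal/mol at ωB97M-V/def2-TZVP: within that allowance; with nothing added the two barriers lie 1.4 kcal/mol apart; this step is one of the 87 steps counted.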